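The bonds to be made and broken stand in the reaction as drawn, `C[C:4](C)=[C:2](C)C.N[CH2:1][NH2:5]>>[H]/[N:5]=[CH:1]/N.C[CH:4](C)[CH:2](C)C`: H1-C4 and H5-C2 form, while C1-H1 and N5-H5 break. C1-N5 rises to a double bond and C4-C2 drops to a single bond. Each of the carbons C2 and C4 carries two methyl groups, and C1 carries two nitrogens, N5 among them. H1 passes from C1 to C4, and H5 passes from N5 to C2. At the saddle point the reacting atoms form a ring of six atoms: C1, H1, C4, C2, H5 and N5. That saddle point and the minima on both sides were optimised at B3LYP-D3(BJ)/def2-SVP in gas phase, and each other level in this discussion is a single point on those geometries. How high is the saddle point above the separated molecules, and how far does that number differ from one level to the next? What does each level give for the reaction energy?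

Barriers are counted from the separated molecules; unless something else is named they are given in electronic energy, in the gas phase, at B3LYP-D3(BJ)/def2-SVP. For the climb to the saddle point, the calculation gives a barrier in electronic energy above the separated molecules at B3LYP-D3(BJ)/def2-SVP in the gas phase that comes to 35.6 kcal/mol. Between the two sides of the equation it finds a reaction energy in electronic energy between the separate, relaxed molecules of the two sides at B3LYP-D3(BJ)/def2-SVP in the gas phase that comes to -15.1 kcal/mol.

Those geometries now go to a further single point. Taken in this way, the step shows a barrier in electronic energy above the separated molecules at M06-2X/def2-TZVP//B3LYP-D3(BJ)/def2-SVP in the gas phase that comes to 45.6 kcal/mol. The two sides of the reaction are separated by a reaction energy in electronic energy between the separate, relaxed molecules of the two sides at M06-2X/def2-TZVP//B3LYP-D3(BJ)/def2-SVP in the gas phase that comes to -14.2 kcal/mol. In electronic energy in the gas phase, the change from B3LYP-D3(BJ)/def2-SVP to M06-2X/def2-TZVP//B3LYP-D3(BJ)/def2-SVP raises the barrier, counted from the separated molecules, by 10.0 kcal/mol.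

A last single point on the same geometries remains. Here the step shows a barrier in electronic energy above the separated molecules at ωB97M-V/def2-TZVP//B3LYP-D3(BJ)/def2-SVP in the gas phase that comes to 45.8 kcal/mol. The two sides of the reaction are separated by a reaction energy in electronic energy between the separate, relaxed molecules of the two sides at ωB97M-V/def2-TZVP//B3LYP-D3(BJ)/def2-SVP in the gas phase that comes to -15.0 kcal/mol. In electronic energy in the gas phase, the change from B3LYP-D3(BJ)/def2-SVP to ωB97M-V/def2-TZVP//B3LYP-D3(BJ)/def2-SVP raises the barrier, counted from the separated molecules, by 10.2 kcal/mol.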